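Start with the ring of reacting atoms at the saddle point of `COC(=O)[C:7](S(C)(=O)=O)=[N+:8]=[N-:4].Cl[C:3]#[CH:1]>>COC(=O)[C@:7]1(S(C)(=O)=O)[N:8]=[N:4][C:3](Cl)=[CH:1]1`: five atoms, C7, N8, N4, C3 and C1. As drawn, from left to right, this step is a 1,3-dipolar cycloaddition of a diazo compound to an alkyne. On the diazo partner, C7 carries the ester group and the methylsulfonyl group, and the chain of N8 and N4 runs out from it. On the alkyne, C3 carries the chlorine and C1 its hydrogen. Reading across the arrow, two bonds form: C7-C1 and N4-C3. C7-N8 drops to a single bond, and the triple bond C1-C3 ends up as a double bond.

Anyone planning this reaction wants to know three things. How high is the barrier on the way to the ring? How much energy comes out once the ring is closed? And how far do those two numbers differ from level to level?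

The saddle point and the minima on both sides were optimised at B3LYP-D3(BJ)/def2-SVP, and every other level here is a single point on those geometries. Here the level is B3LYP-D3(BJ)/def2-SVP in the gas phase, energies are told in electronic energy and a barrier is measured from the separated molecules, save where something else is named. The calculation finds a barrier of 16.7 kcal/mol at B3LYP-D3(BJ)/def2-SVP in the gas phase, in electronic energy, above the separated molecules. For the ring closure it has a reaction energy of -54.4 kcal/mol at B3LYP-D3(BJ)/def2-SVP in the gas phase, in electronic energy, between the separate, relaxed molecules of the two sides. At B3LYP-D3(BJ)/def2-SVP, in electronic energy, the D3(BJ) dispersion term lowers the barrier, counted from the separated molecules, by 7.7 kcal/mol.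

Now the other levels, one functional after another and, within each, one basis set after another. With the dispersion term left off, the entry is a barrier of 24.4 kcal/mol at B3LYP/def2-SVP//B3LYP-D3(BJ)/def2-SVP in the gas phase, in electronic energy, above the separated molecules. The ring closure there stands at a reaction energy of -46.5 kcal/mol at B3LYP/def2-SVP//B3LYP-D3(BJ)/def2-SVP in the gas phase, in electronic energy, between the separate, relaxed molecules of the two sides. A change of basis set brings a barrier of 22.9 kcal/mol at B3LYP/6-31G(d)//B3LYP-D3(BJ)/def2-SVP in the gas phase, in electronic energy, above the separated molecules. Beside it stands a reaction energy of -49.0 kcal/mol at B3LYP/6-31G(d)//B3LYP-D3(BJ)/def2-SVP in the gas phase, in electronic energy, between the separate, relaxed molecules of the two sides. From B3LYP-D3(BJ)/def2-SVP to B3LYP/6-31G(d)//B3LYP-D3(BJ)/def2-SVP the barrier, counted from the separated molecules, rises by 6.2 kcal/mol; both barriers are in electronic energy in the gas phase.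

The second functional comes next, and its first basis set yields a barrier of 20.8 kcal/mol at M06-2X/6-311+G(d,p)//B3LYP-D3(BJ)/def2-SVP in the gas phase, in electronic energy, above the separated molecules. Its ring closure stands at a reaction energy of -52.4 kcal/mol at M06-2X/6-311+G(d,p)//B3LYP-D3(BJ)/def2-SVP in the gas phase, in electronic energy, between the separate, relaxed molecules of the two sides. From B3LYP-D3(BJ)/def2-SVP to M06-2X/6-311+G(d,p)//B3LYP-D3(BJ)/def2-SVP the barrier, counted from the separated molecules, rises by 4.1 kcal/mol; both barriers are in electronic energy in the gas phase. Its other basis set yields a barrier of 24.2 kcal/mol at M06-2X/def2-TZVP//B3LYP-D3(BJ)/def2-SVP in the gas phase, in electronic energy, above the separated molecules. For the ring closure the entry is a reaction energy of -46.5 kcal/mol at M06-2X/def2-TZVP//B3LYP-D3(BJ)/def2-SVP in the gas phase, in electronic energy, between the separate, relaxed molecules of the two sides. From B3LYP-D3(BJ)/def2-SVP to M06-2X/def2-TZVP//B3LYP-D3(BJ)/def2-SVP the barrier, counted from the separated molecules, rises by 7.5 kcal/mol; both barriers are in electronic energy in the gas phase.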